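`CN(C)C(=O)C[CH2:1][C:4](=O)[CH:8]=[N+:9]=[N-:2]>>CN(C)C(=O)C[CH2:1][CH:8]=[C:4]=O.[N:9]#[N:2]`

`O=[C:4]([CH:8]=[N+:9]=[N-:2])[CH2:1]CC1CCC1>>[N:2]#[N:9].O=[C:4]=[CH:8][CH2:1]CC1CCC1`

The two reactions shown share their class: either one, taken from left to right as drawn, is a Wolff rearrangement.

The single change between the two: the dimethylcarbamoyl member carries a dimethylcarbamoyl group where the cyclobutyl member carries a cyclobutyl group, attached through one of its ring carbons. On the left-hand side each member is one molecule, a diazo ketone. C4 is the carbonyl carbon, bonded to the methylene carbon C1 and to C8, which bears one hydrogen and the diazo unit; N9 has the formal plus charge, N2 the formal minus. On the right-hand side each member is two molecules, a ketene and dinitrogen. In the ketene, C4 stands between C8 and the oxygen, and C8 is bonded to C1. New on the right is the C1-C8 bond. Gone are C1-C4 and C8-N9. C4-C8 rises to a double bond, N9-N2 is double on the left and triple on the right, and the formal charges are gone. The varied group sits neither on an atom whose bonds change nor next to one: on both sides, in both members, it is attached to the unlabelled methylene carbon bonded to C1, so that one methylene stands between it and C1.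

At neither level is a structure relaxed again: reactants and products stand as optimised at B3LYP-D3(BJ)/def2-SVP; a reaction energy is, for both members, the difference between the separate, relaxed molecules of the two sides, left-hand side subtracted from right-hand side; the four reaction energies are electronic energies, computed for the gas phase; two reaction energies within 1.0 kcal/mol of each other are too close to call; otherwise the more negative one is named as the lower.

The dimethylcarbamoyl member's reaction energy at B3LYP-D3(BJ)/def2-SVP amounts to -20.5 kcal/mol, the cyclobutyl member's to -21.4 kcal/mol; the two differ by 0.9 kcal/mol: too close to call.

The dimethylcarbamoyl member has a reaction energy of -31.2 kcal/mol at ωB97M-V/def2-TZVP, the cyclobutyl member one of -32.3 kcal/mol: the cyclobutyl member is lower in reaction energy by 1.1 kcal/mol.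

The difference, the cyclobutyl member's reaction energy less the dimethylcarbamoyl member's, is itself a reaction energy: that of a formal exchange, the cyclobutyl member's reaction run forwards and the dimethylcarbamoyl member's run backwards.

The step from B3LYP-D3(BJ)/def2-SVP to ωB97M-V/def2-TZVP changes the reaction energy of the dimethylcarbamoyl member by -10.7 kcal/mol and that of the cyclobutyl member by -10.9 kcal/mol; that takes the difference from -0.9 kcal/mol to -1.1 kcal/mol: a change of 0.2 kcal/mol.

From 108 reactions of this class 135 pairs were formed and counted: one reaction energy shifts by 11.5 kcal/mol and a pair's difference by 0.3 kcal/mol (median sizes); in eight pairs out of ten the difference changes by 0.9 kcal/mol at most; ranking is possible at B3LYP-D3(BJ)/def2-SVP for 63 pairs: at ωB97M-V/def2-TZVP the ranking comes out the same in 55, opposite in none, too close to call in 8; this pair was itself counted for the class.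

For one more pair from the class, the difference at ωB97M-V/def2-TZVP can be put equal to the one at B3LYP-D3(BJ)/def2-SVP, a rule that is off by 0.9 kcal/mol or less eight times out of ten; the lower member stays the lower in 55 of 63 pairs that can be ranked; single reaction energies are shifted at least twice as much, 11.5 kcal/mol against 0.3 kcal/mol in the median; what is measured is the change of level, not the error of either level.

Held against that rule, this pair's difference changes by 0.2 kcal/mol, within the rule's 0.9 kcal/mol; no ranking can be given at B3LYP-D3(BJ)/def2-SVP; at ωB97M-V/def2-TZVP the cyclobutyl member is the lower.

How often such an estimate holds was counted on some computed cases of the class; for further cases it may hold less often.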